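The diazo compound `CC[C:9](C)=[N+:1]=[N-:3]` carries an ethyl group and a methyl group on C9. C9 is doubly bonded to N1, which bears the formal positive charge, and N1 is joined to the terminal nitrogen N3, which bears the formal negative charge. The alkyne `C[C:6]#[C:8]c1ccoc1` has two different ends: C6 carries a methyl group, and C8 carries a furan ring, attached through a ring carbon that is not bonded to the ring oxygen. The two alkyne carbons are therefore distinct, and the diazo compound can add to them in two orientations.

Path 2 is drawn as `CC[C:9](C)=[N+:1]=[N-:3].C[C:6]#[C:8]c1ccoc1>>CC[C@@:9]1(C)[N:1]=[N:3][C:6](C)=[C:8]1c1ccoc1`. Here C9-C8 and N3-C6 form, and the product `CC[C@@:9]1(C)[N:1]=[N:3][C:6](C)=[C:8]1c1ccoc1` has the furan-bearing carbon joined to C9 and the methyl-bearing carbon joined to N3. Path 1 is drawn as `CC[C:9](C)=[N+:1]=[N-:3].C[C:6]#[C:8]c1ccoc1>>CC[C@@:9]1(C)[N:1]=[N:3][C:8](c2ccoc2)=[C:6]1C`. Here C9-C6 and N3-C8 form, and the product `CC[C@@:9]1(C)[N:1]=[N:3][C:8](c2ccoc2)=[C:6]1C` has the two alkyne carbons the other way round. In each product a ring of five atoms has closed, made up of C9, N1, N3, C6 and C8. On each path C9-N1 drops to a single bond, and the triple bond between C6 and C8 becomes a double bond. C9 ends up as a ring carbon with four different groups on it. The furan ring and the two alkyl groups on C9 stay intact as drawn, yet they sit in different places in the two products.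

The forecaster reasoned that C9 would be the nucleophilic end of the diazo compound. The forecaster reasoned that the furan ring on C8 would polarise the triple bond, and that the accepting orbital would have its larger coefficient on C6. The forecaster expected that C9 would therefore seek out C6. The forecaster argued that charge or radical character arising on C8 could spread into the furan ring. The forecaster expected that an approach of C9 to C8 would press its ethyl and methyl groups against the furan ring, while an approach to C6 would meet less resistance. The forecaster expected that path 1 would have the lower barrier. The forecaster reasoned that the gap would be tempered by the methyl group on C6 and by the limited polarisation of the triple bond.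

Unless something else is named, barriers are counted from the separated molecules and given in electronic energy, in the gas phase, at ωB97M-V/def2-TZVP//B3LYP-D3(BJ)/def2-SVP. On the ordering of the two barriers, the blind forecast that path 1 would have the lower barrier does not hold: the barrier in electronic energy above the separated molecules at ωB97M-V/def2-TZVP//B3LYP-D3(BJ)/def2-SVP in the gas phase on path 1, 14.2 kcal/mol, is higher than that on path 2, 12.4 kcal/mol. The blind forecast of 2.5 kcal/mol for the gap by which path 1 would lie below the other, both barriers taken in electronic energy above the separated molecules at ωB97M-V/def2-TZVP//B3LYP-D3(BJ)/def2-SVP in the gas phase, came out 4.3 kcal/mol too large. Set directly against each other, the barrier in electronic energy above the separated molecules at ωB97M-V/def2-TZVP//B3LYP-D3(BJ)/def2-SVP in the gas phase of path 2 lies 1.8 kcal/mol below that of path 1, and in those terms path 2 is favoured over path 1, of the paths computed.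

Two questions remain once the barriers stand: how far the bonds have come at each saddle point, and how the two reaction energies compare. At each transition state the reacting atoms form a ring of five atoms. By bond order is meant the Wiberg bond order in the IAO basis, at B3LYP-D3(BJ)/def2-SVP. The transition state is early in both paths. Where the furan-bearing carbon meets the diazo carbon, C9-C8 has made 26% of its change in bond order at the transition state of path 2, and at the other end of the forming ring N3-C6 has made 25% of its change in bond order. With the alkyne the other way round, C9-C6 has made 27% of its change in bond order at the transition state of path 1, and N3-C8 has made 22% of its change in bond order. Across the two paths, the mean share of their change in bond order that the two forming bonds have made at the transition state of path 1, 25%, and that at the transition state of path 2, 25%, are about the same. The balance between the two forming bonds is captured by the synchronicity, and here the synchronicity at the transition state of path 1, 0.90, is smaller than that at the transition state of path 2, 0.99.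

Turning from the saddle points to the two products, the reaction energy in electronic energy between the separate, relaxed molecules of the two sides at ωB97M-V/def2-TZVP//B3LYP-D3(BJ)/def2-SVP in the gas phase on path 1, -60.6 kcal/mol, and that on path 2, -61.0 kcal/mol, are about the same. Finally, the barrier in electronic energy above the separated molecules at B3LYP-D3(BJ)/def2-SVP in the gas phase on path 2, 9.6 kcal/mol, is lower than that on path 1, 11.2 kcal/mol.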